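`F[C:9]1=[CH:5][CH:4]=[CH:7][C@H:3]1[SiH3:6]>>F[C:9]1([SiH3:6])[CH:5]=[CH:4][CH:7]=[CH:3]1`

`Fc1cc(F)cc([C:9]2=[CH:5][CH:4]=[CH:7][C@@H:3]2[SiH3:6])c1>>Fc1cc(F)cc([C:9]2([SiH3:6])[CH:5]=[CH:4][CH:7]=[CH:3]2)c1`

The two reactions shown share their class: either one, taken from left to right as drawn, is a [1,5]-sigmatropic shift of a silyl group around a cyclopentadiene ring.

Swap one group and you have the other reaction: the fluoro member has a fluorine on C9, the 3,5-difluorophenyl member has a 3,5-difluorophenyl ring there. On the left-hand side of each reaction stands a cyclopentadiene with the silyl group, Si6, on the ring carbon C3, and with double bonds at C9-C5 and C4-C7. On the right-hand side stands the isomer with Si6 on C9, and with double bonds at C5-C4 and C3-C7. Both members change the same bonds. Si6-C9 is the new bond, and Si6-C3 is lost. C3-C7 rises to a double bond, C5-C4 rises to a double bond, C9-C5 drops to a single bond, and C4-C7 drops to a single bond. The changed group sits right on an atom whose bonds change, on both sides. On the left-hand side C9 carries that group and stands next to C3, the carbon holding Si6. On the right-hand side C9 carries both that group and Si6, and C3, its neighbour in the ring, is doubly bonded to C7.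

The four reaction energies are electronic energies, computed at B3LYP-D3(BJ)/def2-SVP; reactants and products keep their gas-phase structures, and the solvent model is applied to these in a single-point calculation; right-hand side less left-hand side, taken between the reactant and the product, each at its lowest located minimum: that is either member's reaction energy; two reaction energies within 1.0 kcal/mol of each other are too close to call; otherwise the more negative one is named as the lower.

In the gas phase the fluoro member shows a reaction energy of 9.3 kcal/mol, the 3,5-difluorophenyl member one of 7.6 kcal/mol; the 3,5-difluorophenyl member's reaction energy is the lower of the two, by 1.7 kcal/mol.

In a conductor-like polarizable continuum model of acetonitrile the reaction energy of the fluoro member is 9.1 kcal/mol and that of the 3,5-difluorophenyl member 7.9 kcal/mol; the difference comes to 1.2 kcal/mol, and the lower value belongs to the 3,5-difluorophenyl member.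

The difference, the 3,5-difluorophenyl member's reaction energy less the fluoro member's, is itself a reaction energy: that of a formal exchange, the 3,5-difluorophenyl member's reaction run forwards and the fluoro member's run backwards.

On going from the gas phase to the conductor-like model of acetonitrile the reaction energy of the fluoro member shifts by -0.2 kcal/mol, the one of the 3,5-difluorophenyl member by +0.3 kcal/mol; the difference was -1.7 kcal/mol and becomes -1.2 kcal/mol: a change of 0.5 kcal/mol.

In this class, where 127 pairs of 106 reactions are counted, the median shift of a reaction energy is 0.2 kcal/mol in size, the median change of a difference 0.4 kcal/mol; eight in ten differences change by 0.6 kcal/mol or less; of 108 pairs with a lower member in the gas phase, that member is still the lower in the conductor-like model of acetonitrile in 104, the other one in none, and the call is too close in 4; this pair is part of that count.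

On a further pair from this class, take the difference in the conductor-like model of acetonitrile to be its value in the gas phase: within 0.6 kcal/mol of that value eight times out of ten; the lower member stays the lower in 104 of 108 pairs that can be ranked; single reaction energies are shifted no more than differences in this class: 0.2 kcal/mol against 0.4 kcal/mol in the median; agreement between the two settings is counted; the accuracy of the continuum model is a separate matter.

The rule, applied to this pair, misses by 0.5 kcal/mol, within the 0.6 kcal/mol allowed; the ranking is the same both times: the 3,5-difluorophenyl member lies lower in the gas phase and in the conductor-like model of acetonitrile.

How often such an estimate holds was counted on some computed cases of the class; for further cases it may hold less often.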